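Let us start with what the forecaster can see, and what stays hidden. On the board is the open chain `[H]/[N:7]=[C:6](\C)[C:5](N)=[C:1](C)C` and next to it the ring `C[C:1]1(C)[NH:7][C:6](C)=[C:5]1N`, along with the list of bonds that change. The forecaster has no geometry and no energy from any calculation.

We read the drawing ourselves. N7 is an imine nitrogen carrying a hydrogen, doubly bonded to C6, which bears a methyl group. C6 is joined to C5, which bears the amino group, and C5 is doubly bonded to C1, which carries two methyl groups. In the product C1-N7 forms, so a ring of four atoms closes: C1, N7, C6 and C5. In the drawing C5-C1 drops to a single bond, C5-C6 rises to a double bond, and C6-N7 drops to a single bond. The hydrogen stays on N7.

Now the forecast. The forecaster reasoned that this is a four-electron electrocyclic closure. It reasoned that the ends of the chain would have to twist out of conjugation as they approach each other. The product was expected to be a ring under severe angular constraint, and the forecaster concluded that the reaction should cost energy. The barrier was expected to be at or above that of an all-carbon diene closing to its four-membered ring. The forecaster thought that the methyl groups on C1 would help the closure somewhat, and it thought that the amino group would shift the balance only mildly. The forecaster argued that an energy-consuming step should have a transition state like the product, and it expected the new bond to be fairly short there. It reasoned that a bond from carbon to nitrogen should sit somewhat below the distances of carbon-carbon closures.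

Then we turn to what the calculation gives, geometry to begin with. At the saddle point the four reacting atoms form the ring, and we find C1-N7 at 2.07 Å at the transition state; the closed ring has C1-N7 at 1.52 Å at the product end of the path. The motion across the top carries a single imaginary frequency of 535i cm-1. For the electronic bookkeeping, charges are IAO charges and bond orders are Wiberg bond orders in the IAO basis, at B3LYP-D3(BJ)/def2-SVP. The calculation gives C1-N7 with a bond order of 0.53 at the transition state, and around the ring it gives C5-C1 with a bond order of 1.19, C5-C6 with a bond order of 1.44 and C6-N7 with a bond order of 1.39. As a measure of progress, C1-N7 has made 53% of its change in bond order. On the sequence, along the path the bonds change in one stage. The charges at the two termini come next: the calculation puts -0.01 e on C1 at the reactant end of the path and -0.44 e on N7, and then 0.15 e on C1 at the transition state and -0.45 e on N7.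

How high is the climb? A word on convention: unless something else is named, an energy here is an electronic energy at ωB97M-V/def2-TZVP on geometries from B3LYP-D3(BJ)/def2-SVP in the gas phase, and a barrier is counted from the minimum at the reactant end of the path. The calculation gives a barrier of 45.5 kcal/mol in electronic energy above the minimum at the reactant end of the path at ωB97M-V/def2-TZVP//B3LYP-D3(BJ)/def2-SVP in the gas phase. We can ask how this depends on the functional: on this one geometry the barrier in electronic energy above the minimum at the reactant end of the path in the gas phase comes to 44.7 kcal/mol at B3LYP-D3(BJ)/def2-SVP, 47.4 kcal/mol at M06-2X/def2-TZVP and 45.5 kcal/mol at ωB97M-V/def2-TZVP. From end to end, the calculation gives a reaction energy of 12.3 kcal/mol in electronic energy between the minima at the two ends of the path at ωB97M-V/def2-TZVP//B3LYP-D3(BJ)/def2-SVP in the gas phase.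

Now the verdicts, one guess at a time. On the height: the blind forecast of 46.0 kcal/mol for the barrier in electronic energy above the minimum at the reactant end of the path at ωB97M-V/def2-TZVP//B3LYP-D3(BJ)/def2-SVP in the gas phase came out 0.5 kcal/mol too high, which counts as a hit. On the length of the new bond: the blind forecast of 2.05 Å for C1-N7 at the transition state came out 0.02 Å too short, which counts as a hit. On where the saddle point lies along the path: the blind forecast that the transition state would be late does not hold: the saddle point is central.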